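`CC[N+:9](=[CH2:3])[O-:2].CCS(=O)(=O)[C:7]#[N:1]`

The ring in which the bonds change holds five atoms: C3, N9 and O2 from one molecule, C7 and N1 from the other, as drawn in `CC[N+:9](=[CH2:3])[O-:2].CCS(=O)(=O)[C:7]#[N:1]>>CCS(=O)(=O)[C:7]1=[N:1][CH2:3][N:9](CC)[O:2]1`. The step drawn here, read from left to right, is a 1,3-dipolar cycloaddition of a nitrone to a nitrile. C3 is the methylene end and O2 is the oxygen with the formal negative charge; N9 carries the formal positive charge and the ethyl group. C7 is the nitrile carbon and bears the ethylsulfonyl group. C3-N1 forms and O2-C7 forms, so the new ring closes. C3-N9 drops to a single bond. N1-C7 is a triple bond on the left and a double bond on the right.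

How high is the climb to the saddle point of this step? There is one saddle point and there are several numbers for it: which kind of energy is meant, and counted from where?

Convention for these notes: the level is ωB97M-V/def2-TZVP//B3LYP-D3(BJ)/def2-SVP in the gas phase and the energies are given in electronic energy, unless something else is named; a barrier is counted from the separated molecules. In those terms the step has a barrier in electronic energy above the separated molecules at ωB97M-V/def2-TZVP//B3LYP-D3(BJ)/def2-SVP in the gas phase that comes to 4.0 kcal/mol. That is the number to start from. Now the same saddle point, one kind of energy at a time.

Next comes a barrier in electronic energy with zero-point energy above the separated molecules at ωB97M-V/def2-TZVP//B3LYP-D3(BJ)/def2-SVP in the gas phase that comes to 5.9 kcal/mol. The step then shows a barrier in enthalpy above the separated molecules at ωB97M-V/def2-TZVP//B3LYP-D3(BJ)/def2-SVP in the gas phase that comes to 5.1 kcal/mol. Free energy is the next stop, with a barrier in free energy (harmonic, 1 atm) above the separated molecules at ωB97M-V/def2-TZVP//B3LYP-D3(BJ)/def2-SVP in the gas phase that comes to 19.3 kcal/mol for this step. The low-mode treatment brings a barrier in free energy (low modes after Grimme, 1 atm) above the separated molecules at ωB97M-V/def2-TZVP//B3LYP-D3(BJ)/def2-SVP in the gas phase that comes to 19.9 kcal/mol. The standard state of a free energy is the reference concentration or pressure at which each species is counted, and for a dissolved species that reference is a fixed molar concentration. On that reference the step has a barrier in free energy (harmonic, 1 M) above the separated molecules at ωB97M-V/def2-TZVP//B3LYP-D3(BJ)/def2-SVP in the gas phase that comes to 17.4 kcal/mol. The low-mode treatment on the same reference brings a barrier in free energy (low modes after Grimme, 1 M) above the separated molecules at ωB97M-V/def2-TZVP//B3LYP-D3(BJ)/def2-SVP in the gas phase that comes to 18.0 kcal/mol.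

So far every count has started from the separated molecules. The two molecules can also sit together as a complex, the minimum at the reactant end of the path. From that minimum the step has a barrier in electronic energy above the complex of the two partners at ωB97M-V/def2-TZVP//B3LYP-D3(BJ)/def2-SVP in the gas phase that comes to 15.1 kcal/mol. The same zero carries a barrier in free energy (low modes after Grimme, 1 M) above the complex of the two partners at ωB97M-V/def2-TZVP//B3LYP-D3(BJ)/def2-SVP in the gas phase that comes to 16.9 kcal/mol.

And the gap between the two zeros at the other level of theory? Counted from the complex of the two partners the barrier in electronic energy at B3LYP-D3(BJ)/def2-SVP in the gas phase is 15.1 kcal/mol higher than counted from the separated molecules. The depth of the complex is no sharp number here: in a double-zeta basis close partners borrow each other's basis functions, and that lowers both the complex and the transition state by a few kcal/mol against the separated molecules.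

Where does the step lead? The path shows a -18.3 kcal/mol reaction energy in electronic energy between the minima at the two ends of the path at B3LYP-D3(BJ)/def2-SVP in the gas phase. The step ends with a -21.0 kcal/mol reaction energy in electronic energy between the minima at the two ends of the path at ωB97M-V/def2-TZVP//B3LYP-D3(BJ)/def2-SVP in the gas phase.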